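`CO/[CH:1]=[CH:2]/[CH:7]=[CH2:8].CN(C)C(=O)[CH:9]=[CH2:6]`

What does swapping the methyl group on C1 of the diene for a methoxy group do to this ring-forming step?

Let us begin with what the drawings show. The methoxy member joins the diene `C=C/C=C/OC` to the alkene `C=CC(=O)N(C)C`, and the methyl member joins the diene `C=C/C=C/C` to that same alkene. The whole reaction, with labels on the reacting atoms, is `CO/[CH:1]=[CH:2]/[CH:7]=[CH2:8].CN(C)C(=O)[CH:9]=[CH2:6]>>CO[C@H:1]1[CH:2]=[CH:7][CH2:8][CH2:6][C@H:9]1C(=O)N(C)C`. Two bonds form: C1-C9 and C8-C6. C9 carries the dimethylamide group, and C8 and C6 are bare methylene ends. The group that we change stands directly on C1, an atom that gains a bond.

Before any number comes in, take the reasoning of a blind forecast. The forecaster reasoned that an oxygen lone pair on C1 would conjugate directly with the diene and strengthen its donation to the alkene. The forecaster thought a methyl group would give only weak donation. The forecaster expected the methoxy member to have the lower barrier, and it guessed a size for the gap.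

Unless something else is named, an energy here is an electronic energy at ωB97M-V/def2-TZVP on geometries from B3LYP-D3(BJ)/def2-SVP in the gas phase, and a barrier is counted from the separated molecules. On the ordering of the two barriers, the blind forecast that the methoxy member would have the lower barrier holds: the barrier in electronic energy above the separated molecules at ωB97M-V/def2-TZVP//B3LYP-D3(BJ)/def2-SVP in the gas phase for the methyl member, 16.9 kcal/mol, is higher than that for the methoxy member, 14.9 kcal/mol. For the size of the gap, the blind forecast of 3.0 kcal/mol for the gap by which the methoxy member would lie below the other, both barriers taken in electronic energy above the separated molecules at ωB97M-V/def2-TZVP//B3LYP-D3(BJ)/def2-SVP in the gas phase, came out 1.0 kcal/mol too large, which counts as a hit. In the calculation, the barrier in electronic energy above the separated molecules at ωB97M-V/def2-TZVP//B3LYP-D3(BJ)/def2-SVP in the gas phase of the methoxy member lies 2.0 kcal/mol below that of the methyl member.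

Now look at each member's transition state, where the reacting atoms form a ring of six atoms. The charges are IAO charges and the bond orders are of Wiberg's kind, in the IAO basis, at B3LYP-D3(BJ)/def2-SVP.

The group stands on C1. The bond to ask about next is C1-C9, the one that closes at the changed atom. The optimised structures show that C1-C9 at the transition state of the methoxy member, 2.55 Å, is longer than that bond at the transition state of the methyl member, 2.47 Å. Then take the bond at the other end of the diene, C8-C6. For this bond, C8-C6 at the transition state of the methoxy member, 2.02 Å, is shorter than that bond at the transition state of the methyl member, 2.08 Å. Inside each member, the two bonds can be set against each other. C8-C6 is further along than C1-C9 at the transition state of the methoxy member, and C8-C6 is further along than C1-C9 at the transition state of the methyl member. Seen along the whole path, the transition state is early in both members.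

Now the charges, starting with the atom that bears the group. The charge on C1 at the transition state of the methoxy member, 0.09 e, is more positive than that at the transition state of the methyl member, -0.09 e. Across the forming bond, the charge on C9 at the transition state of the methyl member, -0.21 e, is more positive than that at the transition state of the methoxy member, -0.24 e. At the methylene ends, the two members are about the same in the charge on C8 and the charge on C6, all at the transition state.

The step ends in `CO[C@H:1]1[CH:2]=[CH:7][CH2:8][CH2:6][C@H:9]1C(=O)N(C)C` for the methoxy member and in `C[C@@H:1]1[CH:2]=[CH:7][CH2:8][CH2:6][C@@H:9]1C(=O)N(C)C` for the methyl member. Each product is a ring of six carbons as drawn, with a double bond between C2 and C7. At the end of the step, the reaction energy in electronic energy between the separate, relaxed molecules of the two sides at ωB97M-V/def2-TZVP//B3LYP-D3(BJ)/def2-SVP in the gas phase for the methoxy member, -42.0 kcal/mol, is higher than that for the methyl member, -45.4 kcal/mol.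

How does the C1-C9 distance at the transition state go with the barrier in this pair?

In this pair the lower barrier in electronic energy above the separated molecules at ωB97M-V/def2-TZVP//B3LYP-D3(BJ)/def2-SVP in the gas phase goes with the longer C1-C9 distance at the transition state.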